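The chloro member: `Cl[C:9]1=[CH:1][C:10](=[O:6])[C:7](=[O:2])[O:8]1>>Cl[C:9]([CH:1]=[C:10]=[O:6])=[O:8].[C-:7]#[O+:2]`

The 4-methoxyphenyl member: `COc1ccc([C:9]2=[CH:1][C:10](=[O:6])[C:7](=[O:2])[O:8]2)cc1>>COc1ccc([C:9]([CH:1]=[C:10]=[O:6])=[O:8])cc1.[C-:7]#[O+:2]`

Read from left to right, both reactions drawn here are of one class: each is a loss of carbon monoxide from a furan-2,3-dione to an alpha-oxoketene.

The single change between the two structures is the group on C9: a chlorine atom in the chloro member, a 4-methoxyphenyl group in the 4-methoxyphenyl member, with the methoxy group para to the bond to C9. The rest of the two reactants is drawn alike. Each reactant is a five-membered ring of four carbons and one oxygen. Going round it: O8, C7, C10, C1, C9, back to O8. C7 carries the carbonyl oxygen O2, C10 carries the carbonyl oxygen O6, and C1-C9 is the ring's double bond, with the one ring hydrogen on C1.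

For both members, two bonds break, O8-C7 and C7-C10, and none forms. Both are bonds of C7, so C7 comes out of the ring with O2 as carbon monoxide. The ring is open now. O8-C9 rises to a double bond, C1-C9 drops to a single bond, C10-C1 rises to a double bond, and C7-O2 rises to a triple bond.

The varied group's position: C9 is neither end of a broken bond, but it is bonded to O8, which is one end of O8-C7. The products are carbon monoxide and the alpha-oxoketene. Its ketene unit is C1, C10 and O6. C9 is now a carbonyl carbon with O8 and still carries the varied group: an acid chloride in the chloro member, an aryl ketone in the 4-methoxyphenyl member.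

Electronic energy and the gas phase hold for every barrier here; a gap is called only where it is larger than 1.0 kcal/mol; both members' barriers are counted from the reactant at its lowest located minimum; one set of geometries, from B3LYP-D3(BJ)/def2-SVP, serves both levels.

The chloro member comes to a barrier of 19.2 kcal/mol at M06-2X/def2-TZVP, the 4-methoxyphenyl member to one of 30.0 kcal/mol, a gap of 10.8 kcal/mol with the chloro member as the lower.

The barriers at ωB97M-V/def2-TZVP are 18.4 kcal/mol for the chloro member and 28.7 kcal/mol for the 4-methoxyphenyl member: the two lie 10.3 kcal/mol apart, and the chloro member has the lower barrier.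

The barriers move by -0.8 kcal/mol for the chloro member and by -1.3 kcal/mol for the 4-methoxyphenyl member between M06-2X/def2-TZVP and ωB97M-V/def2-TZVP; with its sign, as the 4-methoxyphenyl member's barrier less the chloro member's, the gap reads +10.8 kcal/mol and then +10.3 kcal/mol: a move of 0.5 kcal/mol.

With 345 pairs of 238 reactions of this class counted, the sizes of the moves have these medians: 1.2 kcal/mol for a barrier, 0.2 kcal/mol for a gap; for eight of ten gaps the move is 0.6 kcal/mol or less; of the 196 pairs whose gap is called at M06-2X/def2-TZVP, the order is kept at ωB97M-V/def2-TZVP by 186, turned round by none and too close to call for 10; this pair is one of those counted.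

When a further pair of the class is taken up, the gap at ωB97M-V/def2-TZVP is usually found within 0.6 kcal/mol of the gap at M06-2X/def2-TZVP; against a gap's 0.2 kcal/mol, a barrier's own median move is 1.2 kcal/mol: twice as much or more; the 0.6 kcal/mol comes from the spread of the gaps' moves and holds nothing of the error of either level.

This pair's gap moves by 0.5 kcal/mol, within the 0.6 kcal/mol that eight of ten keep; and the order stands: the lower barrier is the chloro member's at M06-2X/def2-TZVP and at ωB97M-V/def2-TZVP.

How often such an estimate holds was counted on some computed cases of the class; for further cases it may hold less often.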